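`C[c:8]1[c:6](cnc(-c2cccc(c2)Cl)c1)[C@H:2]1[N:1]([C:3](=[O:4])[CH:7]2CCC2)[CH2:9][C@H]([CH2:5]1)O`

The part that moves is C3-N1, the bond joining the carbonyl carbon C3 to the ring nitrogen N1 of a five-membered ring. You asked what it costs to turn this bond, and the drawing comes first.

`C[c:8]1[c:6](cnc(-c2cccc(c2)Cl)c1)[C@H:2]1[N:1]([C:3](=[O:4])[CH:7]2CCC2)[CH2:9][C@H]([CH2:5]1)O`

Read it outward from the bond. N1 carries C3 and the ring carbons C2 and C9, while C3 carries O4 and C7, a carbon of the cyclobutane ring. C2 holds the methylpyridine ring through C6, and that ring bears a chlorophenyl group. The hydroxyl group sits on the ring carbon between C9 and C5. The motion is a turn around the bond from carbon to nitrogen of a tertiary amide. C2 and C9 trade places: C2 is on the side of O4 in the form it leaves, C9 in the form it reaches. Geometries and energies were obtained with OrbMol v2, which is a neural network potential.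

A forecaster studied this drawing and reasoned that the ring held the nitrogen nearly flat, letting its lone pair donate well into the carbonyl. Turning the bond broke that donation, so the forecaster took the barrier to be mostly lost resonance, with nothing around the molecule in the gas phase to stabilise the ground state. The forecaster judged the starting rotamer comfortable, with the cyclobutyl group facing the open methylene C9, even though C2 and its aryl group pressed against the carbonyl. The branched C7, the forecaster thought, added strain in the planar form, and twisting released part of it, which trimmed the barrier slightly. At the saddle the forecaster pictured a pyramidal nitrogen, with the oxygen keeping away from the aryl face and the cyclobutyl group avoiding the aryl group as well. The hydroxyl group seemed too remote to matter much. The forecaster then committed to one barrier and to a stretch of the axis, on the grounds that the donation was gone at the saddle.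

Now the calculation. Counting starts at the starting minimum, in gas-phase electronic energy, unless said otherwise. The path crosses a saddle point 14.3 kcal/mol above the start in electronic energy, and the calculation gives a barrier of 14.5 kcal/mol in free energy at 298 K, low modes after Grimme. The barrier is that of a single starting conformer. On the barrier in electronic energy the forecaster gave 17.5 kcal/mol, which is 3.2 kcal/mol too high. The potential was built to copy ωB97M-V in def2-TZVPD. The end lies at 0.0 kcal/mol in electronic energy against the start, which counts as level, and in free energy at 298 K the end lies at 0.3 kcal/mol against the start.

Next, follow the geometry along the path. C3-N1 comes to 1.45 Å at the saddle point, against 1.36 Å in the form it leaves and 1.36 Å in the form it reaches. On the axis at the saddle point the forecaster offered 1.44 Å, which is 0.01 Å too short. C3-C7 is 1.51 Å in the form it leaves, 1.49 Å at the saddle and 1.51 Å in the form it reaches. The torsion angle O4-C3-N1-C9 runs from about 170° through 58° at the saddle point to about 0°, and the dihedral angle O4-C3-N1-C2 is about 5° in the form it leaves, -59° at the transition state and about -175° in the form it reaches. At the transition state both groups on N1 lean toward O4, one on each face of the carbonyl plane. In the form it leaves the total of the bond angles around N1 is 359°, at the saddle point about 330°, in the form it reaches 360°. C6-C2 turns as well on the way: in the form it leaves the torsion C8-C6-C2-C5 is about -80°, at the saddle point -125°, in the form it reaches about -80°. One further stationary point stays outside this account. Just one of the two ways over the top was calculated.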